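Notes on what sits at the reacting atoms, straight off the drawing: `[BH3-:7][NH3+:9].C/[N:8]=[CH:5]/c1cccc(OC(F)(F)F)c1>>[BH2:7][NH2:9].C[NH:8][CH2:5]c1cccc(OC(F)(F)F)c1`. As drawn, from left to right, this step is a transfer of two hydrogens from an amine borane to an imine.

The amine borane `[BH3-:7][NH3+:9]` carries three hydrogens on B7 and three on N9, with a formal minus charge on boron and a formal plus charge on nitrogen. Each of these two atoms has four bonds as drawn. H7 is one of the boron hydrogens and H9 one of the nitrogen hydrogens; the remaining two on each atom are not transferred.

The imine `C/[N:8]=[CH:5]/c1cccc(OC(F)(F)F)c1` has a double bond between N8 and C5. N8 bears a methyl group and has no hydrogen of its own. C5 bears one hydrogen and a six-membered benzene ring, and that ring has a trifluoromethoxy group meta to the position joined to C5.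

Now the product side. H9 passes from N9 to N8: H9-N8 forms and H9-N9 breaks. H7 passes from B7 to C5: H7-C5 forms and B7-H7 breaks. C5-N8 drops to a single bond. In `[BH2:7][NH2:9]`, B7 and N9 each hold two hydrogens and three bonds, and the formal charges are gone. The other product, the secondary amine `C[NH:8][CH2:5]c1cccc(OC(F)(F)F)c1`, has the methyl group, H9 and C5 on N8. C5 is now a methylene carbon between N8 and the ring, with the former H7 beside its original hydrogen.

One set of geometries, optimised at B3LYP-D3(BJ)/def2-SVP, serves both levels; the energies are electronic, in the gas phase; reaction energies are differences between the separate, relaxed molecules of the two sides. The reaction energy of this step is -23.9 kcal/mol at B3LYP-D3(BJ)/def2-SVP, -23.3 kcal/mol at B3LYP-D3(BJ)/def2-TZVP, a shift of +0.6 kcal/mol. Among the 127 steps counted for this class, the median shift is +1.1 kcal/mol, with eight of ten between +0.5 kcal/mol and +1.8 kcal/mol; this step is among those counted and lies inside that span. With a further step of this class in hand, add 1.1 kcal/mol to the value at B3LYP-D3(BJ)/def2-SVP, and the result estimates that step's reaction energy at B3LYP-D3(BJ)/def2-TZVP, with a margin of 0.7 kcal/mol, as far as that span reaches from the median; it is the shift's spread that the margin measures: how near either level comes to the true value is another matter. Applied to this step, the rule turns -23.9 kcal/mol into -22.8 kcal/mol (plus 1.1 kcal/mol), against -23.3 kcal/mol at B3LYP-D3(BJ)/def2-TZVP, a gap of 0.5 kcal/mol, inside the margin.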